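`CCC(=O)[N-:2][N+:4](C)=[CH2:5].CO[C:1]#[CH:6]>>CCC(=O)[N:2]1[N:4](C)[CH2:5][C:1](OC)=[CH:6]1`

`CCC(=O)[N-:2][N+:4](C)=[CH2:5].C[C:1]#[CH:6]>>CCC(=O)[N:2]1[N:4](C)[CH2:5][C:1](C)=[CH:6]1`

Taken from left to right as drawn, each of the two reactions is a 1,3-dipolar cycloaddition of an azomethine imine to an alkyne.

The methoxy member and the methyl member share one partner on the left-hand side, the azomethine imine `[CH2:5]=[N+:4](C)[N-:2]C(=O)CC`. In it the methylene carbon C5 is double-bonded to N4, N4 carries a methyl group and a formal positive charge, and N2 carries the propanoyl group and a formal negative charge. The other partner on the left-hand side is a terminal alkyne, with C1 triple-bonded to C6 and a hydrogen on C6: `[CH:6]#[C:1]OC` in the methoxy member, `[CH:6]#[C:1]C` in the methyl member. The right-hand side of each reaction is a single molecule with a five-membered ring. C5-C1 and N2-C6 are the new bonds there. No bond of the left-hand side is gone. C5-N4 drops to a single bond, C1-C6 drops from a triple to a double bond, and the formal charges on N2 and N4 are absent. The one group that differs is the substituent on C1: the methoxy group in the methoxy member, the methyl group in the methyl member. On both sides it stands directly on an atom whose bonds change: on the alkyne carbon C1 on the left-hand side, and on the ring carbon C1 on the right-hand side, where C1 holds the new bond to C5 and the double bond to C6.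

The four reaction energies are electronic energies, computed for the gas phase; one definition serves both members: right-hand side less left-hand side, taken between the separate, relaxed molecules of the two sides; a difference of 1.0 kcal/mol or less is too close to call; above that, the lower reaction energy is the more negative or less positive one; the structures of reactants and products were optimised once, at B3LYP-D3(BJ)/def2-SVP, and both levels use them.

Taken at B3LYP/def2-SVP, the reaction energy is -64.8 kcal/mol in the methoxy member's case and -54.5 kcal/mol in the methyl member's: a difference of 10.3 kcal/mol, and the methoxy member lies lower.

The reaction energies at B3LYP-D3(BJ)/def2-SVP are -71.8 kcal/mol (the methoxy member) and -61.2 kcal/mol (the methyl member), so that the methoxy member lies 10.6 kcal/mol lower.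

The difference, the methyl member's reaction energy less the methoxy member's, is itself a reaction energy: that of a formal exchange, the methyl member's reaction run forwards and the methoxy member's run backwards.

The step from B3LYP/def2-SVP to B3LYP-D3(BJ)/def2-SVP changes the reaction energy of the methoxy member by -7.0 kcal/mol and that of the methyl member by -6.7 kcal/mol; the difference reads +10.3 kcal/mol at B3LYP/def2-SVP and +10.6 kcal/mol at B3LYP-D3(BJ)/def2-SVP and so changes by 0.3 kcal/mol.

For this class the count runs over 263 pairs, which draw on 257 reactions: the median shift of a reaction energy is 7.6 kcal/mol in size, the median change of a difference 0.6 kcal/mol; eight in ten differences change by 0.9 kcal/mol or less; a lower member is named at B3LYP/def2-SVP in 214 pairs; at B3LYP-D3(BJ)/def2-SVP that member stays lower in 193, gives way in none, and the call is too close in 21; the pairs counted for the class include this pair.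

For one more pair from the class, estimate the difference at B3LYP-D3(BJ)/def2-SVP by the one at B3LYP/def2-SVP; eight times out of ten the two lie within 0.9 kcal/mol; in 193 of the 214 ranked pairs the lower member stays the same; for a single reaction energy the median shift is 7.6 kcal/mol: at least twice a difference's 0.6 kcal/mol; agreement between the two settings is counted; the accuracy of either level is a separate matter.

This pair: a change of 0.3 kcal/mol in the difference, within the 0.9 kcal/mol that covers eight pairs in ten; and the methoxy member keeps the lower reaction energy from B3LYP/def2-SVP to B3LYP-D3(BJ)/def2-SVP.

How often such an estimate holds was counted on some computed cases of the class; for further cases it may hold less often.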